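I start with what is drawn. The first molecule is `C[C:5]#[N+:6][O-:8]`. It has a methyl group on C5, then N6 with a formal positive charge, then O8 with a formal negative charge. The second molecule is `C[C:4](C)=[CH:7]Cl`. C4 bears two methyl groups. C7 bears one hydrogen and the chlorine. The two ends of the alkene are unlike, and that gives me a fork.

I write out both ways. On the chloro-bearing carbon at oxygen path, C5-C4 forms and O8-C7 forms, giving `C[C:5]1=[N:6][O:8][C@@H:7](Cl)[C:4]1(C)C`. On the chloro-bearing carbon at carbon path, C5-C7 forms and O8-C4 forms, giving `C[C:5]1=[N:6][O:8][C:4](C)(C)[C@@H:7]1Cl`. Each product is a ring of five atoms as drawn. In each product C5-N6 drops to a double bond, and the alkene bond between C4 and C7 is drawn single. The question is which alkene carbon meets C5.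

What would one expect from the structures alone? The forecaster reasoned that the carbon-carbon bond would be the tighter contact and the oxygen-carbon bond the slacker one. It reasoned that chlorine would push electron density toward C4, which should speak for C5 bonding to C4. The forecaster argued that the two methyl groups on C4 would polarise the alkene the other way, toward C7. The forecaster judged that making the tight contact at the carbon with two methyl groups would bring the methyl group on C5 against them, while the oxygen contact should tolerate that place. The forecaster expected that the chloro-bearing carbon at carbon path would have the lower barrier. It thought that the opposing pull of chlorine would keep the gap from being overwhelming.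

I need a convention before any energy: what follows is electronic energy at ωB97M-V/def2-TZVP on geometries from B3LYP-D3(BJ)/def2-SVP in the gas phase wherever nothing else is named, with each barrier counted from the separated molecules. Which path, then: the blind forecast that the chloro-bearing carbon at carbon path would have the lower barrier holds: the barrier in electronic energy above the separated molecules at ωB97M-V/def2-TZVP//B3LYP-D3(BJ)/def2-SVP in the gas phase on the chloro-bearing carbon at oxygen path, 18.9 kcal/mol, is higher than that on the chloro-bearing carbon at carbon path, 14.9 kcal/mol. As to the size of the gap, the blind forecast of 2.5 kcal/mol for the gap by which the chloro-bearing carbon at carbon path would lie below the other, both barriers taken in electronic energy above the separated molecules at ωB97M-V/def2-TZVP//B3LYP-D3(BJ)/def2-SVP in the gas phase, came out 1.5 kcal/mol too small, which counts as a hit.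

I state the difference once, on its own. The barrier in electronic energy above the separated molecules at ωB97M-V/def2-TZVP//B3LYP-D3(BJ)/def2-SVP in the gas phase of the chloro-bearing carbon at oxygen path lies 4.0 kcal/mol above that of the chloro-bearing carbon at carbon path. The ruling of the calculation is that the chloro-bearing carbon at carbon path is favoured over the chloro-bearing carbon at oxygen path, of the paths computed.

Now I ask what the two saddle points look like. In each, the reacting atoms form a ring of five atoms. One definition comes in here: by bond order is meant the Wiberg bond order in the IAO basis, by charge the IAO charge, at B3LYP-D3(BJ)/def2-SVP. On position, the transition state is early in both paths. I take the new bonds path by path. In the one, C5-C4 has made 33% of its change in bond order at the transition state of the chloro-bearing carbon at oxygen path, and O8-C7 has made 22% of its change in bond order. In the other, C5-C7 has made 30% of its change in bond order at the transition state of the chloro-bearing carbon at carbon path, and O8-C4 has made 23% of its change in bond order.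

Next the charges, atom by atom. The alkene carbons of the one path carry 0.00 e on C4 at the transition state of the chloro-bearing carbon at oxygen path and -0.13 e on C7. Those of the other carry 0.08 e on C4 at the transition state of the chloro-bearing carbon at carbon path and -0.19 e on C7. For the oxygen, the charge on O8 at the transition state of the chloro-bearing carbon at carbon path, -0.35 e, is more negative than that at the transition state of the chloro-bearing carbon at oxygen path, -0.32 e.

Do the products tell the paths apart? I find that the reaction energy in electronic energy between the separate, relaxed molecules of the two sides at ωB97M-V/def2-TZVP//B3LYP-D3(BJ)/def2-SVP in the gas phase on the chloro-bearing carbon at carbon path, -49.7 kcal/mol, and that on the chloro-bearing carbon at oxygen path, -49.3 kcal/mol, are about the same.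

One check remains, the geometry's own level. There, the barrier in electronic energy above the separated molecules at B3LYP-D3(BJ)/def2-SVP in the gas phase on the chloro-bearing carbon at carbon path, 10.3 kcal/mol, is lower than that on the chloro-bearing carbon at oxygen path, 14.5 kcal/mol.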